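`C[c:9]1[n:10][n:4][cH:1][n:11][n:5]1.[CH:6]#[CH:8]>>C[C@@:9]12[N:10]=[N:4][C@@H:1]([N:11]=[N:5]1)[CH:8]=[CH:6]2`

`C[c:9]1[n:10][n:4][cH:1][n:11][n:5]1.CC(C)(C)[C:8]#[CH:6]>>CC(C)(C)[C:8]1=[CH:6][C@@:9]2(C)[N:10]=[N:4][C@@H:1]1[N:11]=[N:5]2`

One class holds both reactions shown: taken from left to right as drawn, either one is a Diels-Alder reaction of an azine with an alkyne.

A single change separates the two drawings: C8 carries a hydrogen atom in the hydrogen member and a tert-butyl group in the tert-butyl member. On the left-hand side of each reaction stand two molecules: a six-membered ring of C9, N10, N4, C1, N11 and N5 with a methyl group on C9, and an alkyne with its triple bond between C6 and C8. On the right-hand side stands one bicyclic molecule. Its bridgeheads, C9 and C1, are linked by three bridges of two atoms each: N10 and N4, N5 and N11, C6 and C8. In both members the right-hand side has two bonds that the left-hand side lacks, C9-C6 and C1-C8, and no bond is gone outright. The ring bonds C9-N5, C9-N10, N11-C1 and N4-C1 are single bonds on the right-hand side, N5-N11 and N10-N4 are double bonds there, and C6-C8 is a double bond. The tert-butyl group stands directly on C8, an atom whose bonds change, on both sides: at one end of the triple bond on the left, and on the right on the alkene carbon bonded to C1.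

Lower means further towards the negative; at 1.0 kcal/mol or less apart, two reaction energies are too close to call; the structures of reactants and products were optimised once, in the gas phase, and both media use them; only the medium changes; the reaction energies stay electronic and at B3LYP-D3(BJ)/def2-SVP; for both members the reaction energy is taken between the separate, relaxed molecules of the two sides, right-hand side less left-hand side.

For the reaction energy in the gas phase the calculation returns -41.8 kcal/mol for the hydrogen member and -40.6 kcal/mol for the tert-butyl member: the hydrogen member is lower in reaction energy by 1.2 kcal/mol.

The hydrogen member's reaction energy in a conductor-like polarizable continuum model of acetonitrile amounts to -37.9 kcal/mol, the tert-butyl member's to -37.5 kcal/mol; neither is named as the lower, since 0.4 kcal/mol is too close to call.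

Subtracting the hydrogen member's reaction energy from the tert-butyl member's gives the energy of a formal exchange: the tert-butyl member's reaction forwards, the hydrogen member's backwards.

The hydrogen member's reaction energy shifts by +3.9 kcal/mol between the gas phase and the conductor-like model of acetonitrile; the tert-butyl member's shifts by +3.1 kcal/mol; the difference reads +1.2 kcal/mol in the gas phase and +0.4 kcal/mol in the conductor-like model of acetonitrile and so changes by 0.8 kcal/mol.

Within the class (100 counted pairs from 84 reactions), the median shift of a reaction energy is 3.2 kcal/mol in size, the median change of a difference 0.4 kcal/mol; eight in ten differences change by 0.7 kcal/mol or less; a lower member is named in the gas phase in 82 pairs; in the conductor-like model of acetonitrile that member stays lower in 74, gives way in none, and the call is too close in 8; this pair was itself counted for the class.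

Given a further pair from this class, the difference in the gas phase serves as the estimate in the conductor-like model of acetonitrile, to within 0.7 kcal/mol eight times out of ten; the lower member stays the lower in 74 of 82 pairs that can be ranked; one reaction energy alone shifts by 3.2 kcal/mol in the median, at least double the 0.4 kcal/mol of a difference; the counts compare one setting with the other and give no verdict on the continuum model.

The rule, applied to this pair, misses by 0.8 kcal/mol, outside the 0.7 kcal/mol allowed; in the gas phase the lower reaction energy belongs to the hydrogen member; in the conductor-like model of acetonitrile the call is too close.

How often such an estimate holds was counted on some computed cases of the class; for further cases it may hold less often.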